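Start with what sits at the reacting atoms in `Brc1ccc([C:6]([CH:8]=[C:9]=[O:2])=[O:10])cc1.C[C:4]#[CH:1]>>C[c:4]1[c:9](=[O:2])[cH:8][c:6](-c2ccc(Br)cc2)[o:10][cH:1]1`. In the bromine-bearing molecule, C6 carries a phenyl ring with bromine para to the point of attachment, and it is double-bonded to the ketone oxygen O10. The third neighbour of C6 is C8, a carbon with one hydrogen. C8 is double-bonded to C9, and C9 is double-bonded to O2, which gives the ketene unit. The partner is propyne: C4 bears the methyl group, C1 bears the terminal hydrogen, and a triple bond joins the two. The step drawn here, read from left to right, is a [4+2] cycloaddition of an alpha-oxoketene with an alkyne to a 4H-pyran-4-one.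

Two bonds form, and both end on the alkyne carbons. O10-C1 forms between the ketone oxygen and the hydrogen-bearing alkyne carbon. C9-C4 forms between the ketene carbon and the methyl-bearing alkyne carbon. Three drawn bonds of the ketene molecule also change order: O10-C6 drops to a single bond, C6-C8 rises to a double bond, and C8-C9 drops to a single bond. C1-C4 drops to a double bond.

New in the product is a six-membered ring of O10, C6, C8, C9, C4 and C1. O10 is now the ring oxygen, and C9 is a ring ketone carbon that bears O2. C6 bears the bromophenyl ring, C4 the methyl group, and C1 and C8 one hydrogen each. All atoms of both molecules end up in this one product.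

Counted from the separated molecules: electronic energies, gas phase, geometries from B3LYP-D3(BJ)/def2-SVP throughout. From B3LYP-D3(BJ)/def2-SVP to ωB97M-V/def2-TZVP this step's barrier goes from 16.3 kcal/mol to 24.5 kcal/mol: by +8.2 kcal/mol. Of its class 47 steps are computed alike: for them that move has a median of +7.3 kcal/mol, and eight of ten lie between +6.1 kcal/mol and +8.3 kcal/mol: this step lies inside that span. For a next step of this class computed alike: add the class's median to the barrier at B3LYP-D3(BJ)/def2-SVP and allow for 1.2 kcal/mol: so near the sum came to the barrier at ωB97M-V/def2-TZVP in eight of ten or more of these steps. This step's own sum, 23.6 kcal/mol, misses its barrier at ωB97M-V/def2-TZVP by 0.9 kcal/mol: within the allowance.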